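What stands on the carbons that can react? The first molecule, `CC[C:4]#[N+:8][CH2-:2]`, has two carbon ends with N8 between them, and N8 bears a formal positive charge. C4 carries an ethyl group. C2 is a methylene end with a formal negative charge and carries no alkyl group at all.

The second molecule, `CCC/[CH:9]=[CH:5]\C`, has one carbon-carbon double bond, C5-C9, drawn cis. C5 carries a methyl group and C9 a propyl group. Each alkene carbon bears one alkyl group and one hydrogen.

Which ends can meet? C4 and C2 must each find one alkene carbon, and there are two ways to pair them. Path 1 is drawn `CC[C:4]#[N+:8][CH2-:2].CCC/[CH:9]=[CH:5]\C>>CCC[C@@H:9]1[CH2:2][N:8]=[C:4](CC)[C@@H:5]1C`. Here C4-C5 forms and a new bond C2-C9 closes the ring. Path 2 is drawn `CC[C:4]#[N+:8][CH2-:2].CCC/[CH:9]=[CH:5]\C>>CCC[C@H:9]1[C:4](CC)=[N:8][CH2:2][C@H:5]1C`. Here C4-C9 forms and a new bond C2-C5 closes the ring. On either path the alkene bond between C5 and C9 drops to a single bond, and the triple bond between C4 and N8 drops to a double bond. Each product is a five-membered ring with one nitrogen atom in it. In `CCC[C@@H]1CN=C(CC)[C@@H]1C` the ethyl-bearing ring carbon stands next to the methyl-bearing one. In `CCC[C@H]1C(CC)=NC[C@H]1C` it stands next to the propyl-bearing one.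

What would one expect from these structures alone? The forecaster reasoned that a methyl and a propyl group would donate to the alkene to almost the same extent. It thought that the electronic preference between the two pairings should be weak. The forecaster expected that the size of the groups at the forming bonds would decide the matter. It reasoned that path 1 would keep the two larger groups apart, with the ethyl-bearing C4 meeting the methyl-bearing C5. It argued that path 2 would place the ethyl and propyl groups on neighbouring forming atoms. The forecaster expected that path 1 would have the lower barrier.

Here the level is ωB97M-V/def2-TZVP//B3LYP-D3(BJ)/def2-SVP in the gas phase, energies are told in electronic energy and a barrier is measured from the separated molecules, save where something else is named. For the pair of barriers, the blind forecast that path 1 would have the lower barrier does not hold: the barrier in electronic energy above the separated molecules at ωB97M-V/def2-TZVP//B3LYP-D3(BJ)/def2-SVP in the gas phase on path 2, 8.5 kcal/mol, and that on path 1, 8.6 kcal/mol, are about the same.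

How far have the new bonds come at each saddle point? By bond order is meant the Wiberg bond order in the IAO basis, by charge the IAO charge, at B3LYP-D3(BJ)/def2-SVP. C4-C5 has covered 24% of the way to its product bond order at the transition state of path 1, and C2-C9 has covered 24% of the way to its product bond order. C4-C5 and C2-C9 are about equally far along at the transition state of path 1.

Now the second pairing of ends. C4-C9 has covered 24% of the way to its product bond order at the transition state of path 2, and C2-C5 has covered 24% of the way to its product bond order. C4-C9 and C2-C5 are about equally far along at the transition state of path 2. As for the place of the saddle point along the path, the transition state is early in both paths.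

How wide is the gap between the two barriers? The barrier in electronic energy above the separated molecules at ωB97M-V/def2-TZVP//B3LYP-D3(BJ)/def2-SVP in the gas phase of path 1 and that of path 2 lie 0.1 kcal/mol apart, which counts as about the same. Path 2 and path 1 lie too close to name a winner.

What do the charges show at the saddle points? For the two ends of the first molecule, the two paths are about the same in the charge on C4 and the charge on C2, all at the transition state. The alkene carbons carry -0.14 e on C5 at the transition state of path 1 and -0.17 e on C9. In the second pairing they carry -0.15 e on C9 at the transition state of path 2 and -0.17 e on C5.

How do the two ring products stand against the starting molecules? The reaction energy in electronic energy between the separate, relaxed molecules of the two sides at ωB97M-V/def2-TZVP//B3LYP-D3(BJ)/def2-SVP in the gas phase on path 2, -77.5 kcal/mol, and that on path 1, -76.8 kcal/mol, are about the same.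

And what of the barriers at the level that supplied the geometries? The barrier in electronic energy above the separated molecules at B3LYP-D3(BJ)/def2-SVP in the gas phase on path 2, 5.8 kcal/mol, and that on path 1, 6.0 kcal/mol, are about the same.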